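`[Rh+2:3]<-1<-2<-3<-4(<-[cH]5[cH]1[cH-]4[cH]2[cH]35)([O:5]C(C(C)(C)C)=[O:2])<-[n:6]1c(-c2ccc(cc2)O)cc(cc1-c1ccc(c[cH:1]1)O)-c1sccc1`

We begin with what stays put: Rh3 keeps N6 and O5 on both sides of the step, and the pyridine keeps its two hydroxyphenyl groups and its thienyl group. Here is the step on the board: `[Rh+2:3]<-1<-2<-3<-4(<-[cH]5[cH]1[cH-]4[cH]2[cH]35)([O:5]C(C(C)(C)C)=[O:2])<-[n:6]1c(-c2ccc(cc2)O)cc(cc1-c1ccc(c[cH:1]1)O)-c1sccc1>>[Rh+2:3]<-1<-2<-3<-45(<-[O:5]=C([OH:2])C(C)(C)C)(<-[cH]6[cH]1[cH]2[cH-]3[cH]64)<-[n:6]1c(-c2ccc(c[c:1]52)O)cc(-c2sccc2)cc1-c1ccc(cc1)O`. What happens here is a carbon-hydrogen cleavage at rhodium in which a bound carboxylate takes the hydrogen. By the drawing, Rh3-C1 and H1-O2 form, and C1-H1 breaks. In the starting complex Rh3 holds cyclopentadienyl and pivalate, and N6 of the pyridine completes the set. Let us label the carboxylate too: O5 is the oxygen on the metal, and O2 is the other oxygen on the same carbon. At the start C1 is within reach of Rh3, a contact that is not drawn. On the ring that carries C1, the hydroxyl sits para to the pyridine, which puts it meta to C1. The start is the form with one carboxylate arm free, and the cost of reaching it from the chelate is left out. In the final form Rh3, N6 and C1 share a five-membered ring, and the former H1 sits on O2 of a pivalic acid held through O5. OrbMol v2 (a neural network potential) gave the structures and energies.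

A forecaster saw the kind of step, the drawing and a short note on the start, and no number. The forecaster judged the unsubstituted ring-bound rhodium cation quite electrophilic and took the free oxygen O2, sitting by H1, for a strong internal base, with the pivalate already opened, the arene already held and much of the cost paid in advance. What remained, in that view, was H1 moving from C1 to O2 through a six-membered arrangement while the metal-carbon bond tightened, which pointed to a modest barrier, with the meta hydroxyl doing little and the second aryl adding a little strain. The product offered a true five-membered metallacycle and a strong metal-aryl bond, but a gas-phase cation held a neutral acid less well than a carboxylate, and that offset part of the gain and left the step only slightly downhill. The saddle was pictured as roughly central, with the metal-carbon bond already well formed and C1-H1 clearly stretched.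

Now we follow the atoms first and the energies after. Rh3-C1 is 2.53 Å in the starting form, 2.21 Å at the top of the barrier and 2.01 Å in the final form. What does the hydrogen do on its way across? C1-H1 moves from 1.08 Å in the starting form to 1.27 Å at the top of the barrier, and H1-O2 moves from 1.42 Å at the top of the barrier to 0.98 Å in the final form. At the top of the barrier the angle C1-H1-O2 comes to 162°. Rh3-O5 runs from 2.04 Å in the starting form to 2.08 Å at the top of the barrier and to 2.15 Å in the final form. Now we set the forecast beside the geometry. The guess for Rh3-C1 at the saddle, 2.19 Å, turned out 0.02 Å too short, and for C1-H1 at the saddle point the guess came to 1.35 Å, 0.08 Å too long.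

OrbMol v2 aims to copy ωB97M-V/def2-TZVPD, and a small network trained at this level on like steps corrected its electronic energies. The whole is a cation with one charge, computed without a counterion. Barriers count from the starting form, in gas-phase electronic energy. We have to climb a 9.4 kcal/mol barrier. The barrier comes from one starting conformer. For the barrier the forecast was 10.0 kcal/mol, 0.6 kcal/mol too high. What does the whole step pay out? The second minimum sits 13.0 kcal/mol below the first, and we write down a return barrier of 22.4 kcal/mol. The forecast of -3.0 kcal/mol for the end minus the start came out 10.0 kcal/mol too high. Two notes stay on the board. Zero-point energy is left out of the electronic energies, while a hydrogen moves in this step. The earlier and later steps of the cycle were not calculated.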